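The ethyl member: `CC/[CH:5]=[N+:3](/C)[O-:7].C[C:9](C=O)=[CH2:6]>>CC[C@H:5]1[N:3](C)[O:7][CH2:6][C@@:9]1(C)C=O`

The vinyl member: `C=C/[CH:5]=[N+:3](/C)[O-:7].C[C:9](C=O)=[CH2:6]>>C=C[C@H:5]1[N:3](C)[O:7][CH2:6][C@@:9]1(C)C=O`

The two reactions shown share their class: either one, taken from left to right as drawn, is a 1,3-dipolar cycloaddition of a nitrone to an alkene.

The one thing that differs between the two drawings is the group on C5: the ethyl member has an ethyl group there, the vinyl member a vinyl group. On the left-hand side of each reaction stand two separate molecules. One is the nitrone: C5 is double-bonded to N3, N3 bears a methyl group and O7, and the drawing puts a formal plus charge on N3 and a formal minus charge on O7. The other is the same alkene in both members, with C9 double-bonded to C6; C6 is a methylene end, and C9 carries a methyl group and a formyl group. On the right-hand side of each stands one molecule, a five-membered ring of C5, N3, O7, C6 and C9. It has two bonds that the left-hand side lacks: C5-C9 and O7-C6. C5-N3 drops to a single bond, C9-C6 drops to a single bond, and the formal charges on N3 and O7 are gone. The changed group sits directly on C5, an atom whose bonds change, on both sides of the reaction: on the left-hand side C5 is the nitrone carbon double-bonded to N3, and on the right-hand side it is a ring carbon bonded to N3 and C9.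

Two reaction energies within 1.0 kcal/mol of each other are too close to call; otherwise the more negative one is named as the lower; both reaction energies are defined alike: the difference between the separate, relaxed molecules of the two sides, with the left-hand side subtracted; gas phase and electronic energy are common to the four reaction energies; at neither level is a structure relaxed again: reactants and products stand as optimised at B3LYP-D3(BJ)/def2-SVP.

At M06-2X/def2-TZVP the reaction energy of the ethyl member is -24.2 kcal/mol and that of the vinyl member -21.1 kcal/mol: the ethyl member is lower in reaction energy by 3.1 kcal/mol.

The ethyl member's reaction energy at ωB97M-V/def2-TZVP amounts to -25.8 kcal/mol, the vinyl member's to -23.3 kcal/mol: a difference of 2.5 kcal/mol, and the ethyl member lies lower.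

The difference, the vinyl member's reaction energy less the ethyl member's, is what a formal exchange would cost or give: the vinyl member's reaction forwards together with the ethyl member's backwards.

As the level changes, the ethyl member's reaction energy shifts by -1.6 kcal/mol, the vinyl member's by -2.2 kcal/mol; the difference was +3.1 kcal/mol and becomes +2.5 kcal/mol: a change of 0.6 kcal/mol.

The count for this class covers 534 pairs built from 643 reactions: one reaction energy shifts by 1.7 kcal/mol and a pair's difference by 0.3 kcal/mol (median sizes); in eight pairs out of ten the difference changes by 0.6 kcal/mol at most; a lower member can be named at M06-2X/def2-TZVP in 381 pairs: at ωB97M-V/def2-TZVP the same member is lower in 357, the other in none, and the call is too close in 24; the pairs counted for the class include this pair.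

Given a further pair from this class, no correction is applied: the difference at M06-2X/def2-TZVP is taken over at ωB97M-V/def2-TZVP, and eight times out of ten that misses by 0.6 kcal/mol or less; the lower member stays the lower in 357 of 381 pairs that can be ranked; for a single reaction energy the median shift is 1.7 kcal/mol: at least twice a difference's 0.3 kcal/mol; the counts compare one setting with the other and give no verdict on either level.

In this pair the difference changes by 0.6 kcal/mol, within the rule's 0.6 kcal/mol; at M06-2X/def2-TZVP as at ωB97M-V/def2-TZVP, the lower reaction energy belongs to the ethyl member.

How often such an estimate holds was counted on some computed cases of the class; for further cases it may hold less often.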